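`C/[C:6](N)=[N:8]/[NH:9][N:7]=[O:5]`

Look at the bonds before anything else. C6-O5 forms, and N7-N8 forms. These are the two new bonds of this step, and no bond of the drawn reactant is lost outright. Here is the whole change with its labels: `C/[C:6](N)=[N:8]/[NH:9][N:7]=[O:5]>>C[C:6]1(N)[O:5][n:7]2[n:8]1[nH:9]2`.

Read the reactant `C/[C:6](N)=[N:8]/[NH:9][N:7]=[O:5]` as a chain. C6 carries a methyl group and an amino group and is drawn with a double bond to N8. N8 is joined to N9, which bears a hydrogen. N9 is joined to N7, and N7 is drawn with a double bond to O5. What does the product `C[C:6]1(N)[O:5][n:7]2[nH:9][n:8]21` look like? N7, N8 and N9 make a ring of three atoms, and C6, O5, N7 and N8 make a ring of four atoms, with N7 and N8 shared by both rings. In the drawing C6-N8 drops to a single bond, and N7-O5 drops to a single bond as well.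

Which questions are open, then? How high is the barrier? Where on the path does the transition state lie? Do the two new bonds change in one go, and which of them changes ahead of the other?

You need two conventions to follow the path. For the energies, unless something else is named, an energy here is an electronic energy at B3LYP-D3(BJ)/def2-SVP in the gas phase, and a barrier is counted from the minimum at the reactant end of the path. For the bonds, the bond orders are of Wiberg's kind, in the IAO basis and the charges are IAO charges.

Now stand near the reactant end of the path and look at the two pairs of atoms that have to meet, carbon with oxygen and nitrogen with nitrogen. 2% into the stretch of the path in which the bonds change, the electronic energy at B3LYP-D3(BJ)/def2-SVP in the gas phase stands at 42.2 kcal/mol above the minimum at the reactant end of the path; C6-O5 is 2.81 Å long (bond order 0.04), N7-N8 is 2.08 Å long (0.19).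

Keep your eye on the same two distances and go on to the top of the path. Where is it? In the calculation the transition state lies at 67% of the stretch of the path in which the bonds change. And how high is it? The climb to that point is a barrier in electronic energy above the minimum at the reactant end of the path at B3LYP-D3(BJ)/def2-SVP in the gas phase that comes to 75.7 kcal/mol. On the same geometries, the second method yields a barrier in electronic energy above the minimum at the reactant end of the path at ωB97M-V/def2-TZVP//B3LYP-D3(BJ)/def2-SVP in the gas phase that comes to 68.6 kcal/mol.

Now walk on to the product end and look once again at the two new bonds, their lengths and their bond orders. 99% into the stretch of the path in which the bonds change, the electronic energy at B3LYP-D3(BJ)/def2-SVP in the gas phase stands at 63.8 kcal/mol above the minimum at the reactant end of the path; C6-O5 is 1.61 Å long (bond order 0.74), N7-N8 is 1.45 Å long (0.96).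

You now have both ends of the stretch side by side, so compare the entries bond by bond for yourself. Does the change come in separate episodes? The computed path says that along the path the bonds change in one stage. And which of the two new bonds moves ahead of the other? On the sequence, along the path N7-N8 changes before C6-O5.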